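Which bonds have to be made and which change their order in `CC(=O)[C:8](C)=[N+:4]=[N-:1].C[C:9]#[C:7]Br>>CC(=O)[C@:8]1(C)[N:4]=[N:1][C:9](C)=[C:7]1Br`, and what does the calculation give for the barrier of this step? As drawn, from left to right, this step is a 1,3-dipolar cycloaddition of a diazo compound to an alkyne.

Two bonds have to be made: C8-C7 and N1-C9. No bond breaks. C8-N4 drops to a single bond, and C7-C9 drops from a triple to a double bond. N4-N1 is drawn as a double bond on both sides of the arrow.

One reactant, `CC(=O)[C:8](C)=[N+:4]=[N-:1]`, is the diazo compound. Its carbon C8 carries a methyl group and an acetyl group and is doubly bonded to N4. N4 bears the formal positive charge and is doubly bonded to the terminal N1, which bears the formal negative charge. The other reactant, `C[C:9]#[C:7]Br`, is the alkyne. C9 carries a methyl group, C7 carries a bromine atom, and the triple bond joins these two carbons.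

The pairing as drawn puts the diazo carbon C8 on the bromine-bearing carbon C7, and the terminal nitrogen N1 on the methyl-bearing carbon C9. At the saddle point the reacting atoms form a ring of five atoms, and the carbonyl of the acetyl group is s-trans to the C8-N4 double bond. The product `CC(=O)[C@:8]1(C)[N:4]=[N:1][C:9](C)=[C:7]1Br` holds a new five-membered ring of C8, N4, N1, C9 and C7 and carries no formal charges. C8 is now a stereocentre bearing its methyl group, its acetyl group, N4 and C7. C7 keeps the bromine atom and C9 the methyl group, with a double bond between these two carbons, and a double bond joins N4 and N1.

Geometries from B3LYP-D3(BJ)/def2-SVP; on them electronic energies in the gas phase, barriers from the separated molecules. Between B3LYP-D3(BJ)/def2-SVP and B3LYP-D3(BJ)/def2-TZVP this step's barrier moves by +2.8 kcal/mol: from 13.3 kcal/mol to 16.1 kcal/mol. Of its class 226 steps are computed alike: for them that move has a median of +2.8 kcal/mol, and eight of ten lie between +1.8 kcal/mol and +4.6 kcal/mol: this step lies inside that span. For a next step of this class computed alike: add the class's median to the barrier at B3LYP-D3(BJ)/def2-SVP and allow for 1.8 kcal/mol: so near the sum came to the barrier at B3LYP-D3(BJ)/def2-TZVP in eight of ten or more of these steps. For this step the sum is 16.1 kcal/mol and the barrier at B3LYP-D3(BJ)/def2-TZVP 16.1 kcal/mol: 0.0 kcal/mol apart, within the allowance.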